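In `[H]/N=[C:4](\[O:9]C)[NH:2][C:8](=C)C>>C=[C:8](C)[O:9]C.N=[C:4]=[NH:2]`, what happens to the bonds, and how far does the barrier depend on the kind of calculation behind it?

C8-O9 has to be made, and N2-C8 and C4-O9 have to be broken. Its class: steps of two public data sets, computed anew, in which bonds between the same elements form, break and change their order in the same pattern.

Look at the reactant, `[H]/N=[C:4](\[O:9]C)[NH:2][C:8](=C)C`. It is one open-chain molecule with no formal charges. Its centre is C4, which carries three heteroatoms: an unlabelled nitrogen joined by a double bond and bearing one hydrogen, the oxygen O9, and the nitrogen N2. O9 links C4 to a methyl group, and this makes a methoxy group on C4. N2 bears one hydrogen and links C4 to C8. The substituent on N2 is an isopropenyl group: C8 carries a methyl group and a double bond to a terminal methylene carbon.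

The step splits this one molecule into two. At the saddle point the reacting atoms C4, O9, C8 and N2 form a ring of four atoms. One product is `C=[C:8](C)[O:9]C`: C8 now bears the methoxy oxygen O9 in the place of N2. The other product is `N=[C:4]=[NH:2]`: N2-C4 rises to a double bond, and C4 now stands between two nitrogens, with a double bond to each and no oxygen on it. Each of these nitrogens bears one hydrogen. No hydrogen changes its atom in this step, and the double bond at C8 and the double bond from C4 to the unlabelled nitrogen are drawn alike on both sides.

Barriers from the minimum at the reactant end of the path, in electronic energy, in the gas phase, on geometries optimised at B3LYP-D3(BJ)/def2-SVP.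

This step's barrier is 80.7 kcal/mol at M06-2X/def2-TZVP and 78.7 kcal/mol at ωB97M-V/def2-TZVP: it moves by -2.0 kcal/mol.

Among the 143 steps of its class computed alike the median move is -3.2 kcal/mol; between -3.8 kcal/mol and -2.0 kcal/mol lie eight of ten: this step lies at the upper edge of that span.

For a next step of this class computed alike: add the class's median to the barrier at M06-2X/def2-TZVP and allow for 1.2 kcal/mol: in eight of ten or more of these steps the sum lay that near the barrier at ωB97M-V/def2-TZVP.

On this step itself 80.7 kcal/mol with the median added gives 77.5 kcal/mol, 1.2 kcal/mol from the 78.7 kcal/mol at ωB97M-V/def2-TZVP: within that allowance; taken as it is, the barrier at M06-2X/def2-TZVP misses that at ωB97M-V/def2-TZVP by 2.0 kcal/mol; this step is itself among the 143 steps counted.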